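Start from the drawing: `C[C:8](=O)[N:9](C)/[C:3](C)=[N:2]/CC#N>>C[C:8](=O)[N:2](CC#N)/[C:3](C)=[N:9]/C`. As drawn, from left to right, this step is a 1,3-shift of an acyl group between the two nitrogens of an amidine. The reactant has an acetyl group on N9: C8 carries a methyl group and the carbonyl oxygen, and its third bond runs to N9. N9 also bears a methyl group and is joined by a single bond to C3. C3 carries a methyl group of its own and a double bond to N2. N2 bears a cyanomethyl group, a methylene carbon with the cyano group on it. C8-N2 forms and C8-N9 breaks, so C8 passes from N9 to N2. N9-C3 rises to a double bond, and C3-N2 drops to a single bond. In the product, N2 has three single bonds, to C8, to C3 and to the methylene carbon, while N9 has its methyl group and the double bond to C3. C8 and C3 are linked through N9 in the reactant and through N2 in the product. The level is B3LYP-D3(BJ)/def2-SVP throughout, and the kind of energy is electronic; the zero of every barrier is the reactant at its lowest located minimum; every structure stays as optimised in the gas phase; a solvent model changes the energy alone. This step has a barrier of 29.2 kcal/mol in the gas phase and one of 27.8 kcal/mol in a conductor-like polarizable continuum model of toluene; the shift with the change of medium is -1.4 kcal/mol. Taking the 86 counted steps of the class together, a median shift of -1.1 kcal/mol is found, and a span of -2.0 kcal/mol to -0.4 kcal/mol for eight of ten; this step is one of the counted; it lies within that span. For a further step that belongs to this class, its barrier in the gas phase less 1.1 kcal/mol stands for the one in the conductor-like model of toluene, in most cases within 0.9 kcal/mol, the farthest that the span runs from its median; such a margin leaves the continuum model's own error aside; at 0.9 kcal/mol the margin is over half of the median's 1.1 kcal/mol: the rule says which way the barrier shifts rather than how far. On the present step 29.2 kcal/mol less 1.1 kcal/mol comes out at 28.1 kcal/mol; computed in the conductor-like model of toluene, the barrier is 27.8 kcal/mol, and that leaves 0.3 kcal/mol, inside the margin; the barrier in the gas phase, left as it is, lies 1.4 kcal/mol from the value computed in the conductor-like model of toluene.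

How often such an estimate holds was counted on some computed cases of the class; for further cases it may hold less often.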